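Bonds to make in `c1ccc(-[c:9]2[n:1][cH:5][cH:11][n:4][n:3]2)cc1.CS[CH:10]=[CH2:8]>>CS[C@@H:10]1[C@:9]2(c3ccccc3)[N:1]=[CH:5][C@@H:11]([N:4]=[N:3]2)[CH2:8]1`: C9-C10 and C11-C8. Nothing is drawn as breaking. C9 carries the phenyl group and stands in the six-membered ring between N1 and N3; C11 stands in the same ring between C5 and N4. On the other partner, C10 carries the methylsulfanyl group and C8 is the methylene end. Reading across the drawing, C10-C8 drops to a single bond, and so do C9-N3, C9-N1, N4-C11 and C5-C11, while N3-N4 and N1-C5 each rise to a double bond. In the product, three two-atom bridges link C9 and C11: N1 and C5, N3 and N4, C10 and C8.

As drawn, from left to right, this step is a Diels-Alder reaction of an azine with an alkene.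

One saddle point lies between these two ends, and I want its height straight. How high is it? How does that height move from one kind of energy to the next? And which zero is it counted from?

Convention for these notes: what follows is electronic energy at ωB97M-V/def2-TZVP on geometries from B3LYP-D3(BJ)/def2-SVP in the gas phase wherever nothing else is named, with each barrier counted from the separated molecules. On that footing the saddle point has a barrier of 19.1 kcal/mol in electronic energy above the separated molecules at ωB97M-V/def2-TZVP//B3LYP-D3(BJ)/def2-SVP in the gas phase. Zero-point energy is the next kind to bring in, and the saddle point then shows a barrier of 20.7 kcal/mol in electronic energy with zero-point energy above the separated molecules at ωB97M-V/def2-TZVP//B3LYP-D3(BJ)/def2-SVP in the gas phase. Enthalpy comes next, with a barrier of 19.9 kcal/mol in enthalpy above the separated molecules at ωB97M-V/def2-TZVP//B3LYP-D3(BJ)/def2-SVP in the gas phase. Now free energy, where the same saddle point carries a barrier of 35.0 kcal/mol in free energy (harmonic, 1 atm) above the separated molecules at ωB97M-V/def2-TZVP//B3LYP-D3(BJ)/def2-SVP in the gas phase. The Grimme treatment of the low modes gives a barrier of 35.1 kcal/mol in free energy (low modes after Grimme, 1 atm) above the separated molecules at ωB97M-V/def2-TZVP//B3LYP-D3(BJ)/def2-SVP in the gas phase.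

For dissolved molecules the standard state is a fixed reference concentration of each species, the state to which its free energy is referred. With that reference, the harmonic treatment gives a barrier of 33.1 kcal/mol in free energy (harmonic, 1 M) above the separated molecules at ωB97M-V/def2-TZVP//B3LYP-D3(BJ)/def2-SVP in the gas phase. The Grimme treatment on the same reference gives a barrier of 33.3 kcal/mol in free energy (low modes after Grimme, 1 M) above the separated molecules at ωB97M-V/def2-TZVP//B3LYP-D3(BJ)/def2-SVP in the gas phase.

Now the zero. Up to here every barrier started from the separated molecules. The two partners can also form a complex, and that minimum at the reactant end of the path is a starting point of its own. Counted from it, the saddle point has a barrier of 26.5 kcal/mol in electronic energy above the complex of the two partners at ωB97M-V/def2-TZVP//B3LYP-D3(BJ)/def2-SVP in the gas phase. The free-energy count from the same complex comes to a barrier of 29.1 kcal/mol in free energy (low modes after Grimme, 1 M) above the complex of the two partners at ωB97M-V/def2-TZVP//B3LYP-D3(BJ)/def2-SVP in the gas phase.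

How far apart do the two zeros lie? Counted from the complex of the two partners the barrier in electronic energy at B3LYP-D3(BJ)/def2-SVP in the gas phase is 9.7 kcal/mol higher than counted from the separated molecules. Keep basis-set superposition in mind: with a double-zeta basis, partners that sit close use each other's basis functions, so the complex and the saddle point both come out a few kcal/mol too low relative to the separated molecules.

Now where the step leads. The step has a reaction energy of -8.7 kcal/mol in electronic energy between the minima at the two ends of the path at ωB97M-V/def2-TZVP//B3LYP-D3(BJ)/def2-SVP in the gas phase. The path also shows a reaction energy of -1.1 kcal/mol in electronic energy between the minima at the two ends of the path at B3LYP-D3(BJ)/def2-SVP in the gas phase.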